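`N#C[C:3]([CH:7]=[CH2:6])=[CH2:9].C1CC1[CH:8]=[S:4]`

The ring in which the bonds change has six atoms, C3, C7, C6, C8, S4 and C9, and the labels in the reaction as drawn mark each of them: `N#C[C:3]([CH:7]=[CH2:6])=[CH2:9].C1CC1[CH:8]=[S:4]>>N#C[C:3]1=[CH:7][CH2:6][C@H:8](C2CC2)[S:4][CH2:9]1`. As drawn, from left to right, this step is a hetero-Diels-Alder reaction of a diene with a thiocarbonyl compound. The diene carries a cyano group on C3, and the thiocarbonyl compound carries a cyclopropyl group on C8. Two new bonds form, C6-C8 and C9-S4. C8-S4 drops to a single bond, C6-C7 drops to a single bond, C3-C9 drops to a single bond, and C7-C3 rises to a double bond. The transition state is exo, with cyclopropyl as the reference group.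

How high is the barrier at that saddle point? And when one saddle point can be quoted as several numbers, what does each of them count?

For a starting point, the level is ωB97M-V/def2-TZVP//B3LYP-D3(BJ)/def2-SVP in the gas phase, the energies are given in electronic energy and a barrier is counted from the separated molecules, unless something else is named. This step has an 11.3 kcal/mol barrier at ωB97M-V/def2-TZVP//B3LYP-D3(BJ)/def2-SVP in the gas phase, in electronic energy, above the separated molecules. Now take the kinds of energy one at a time, from the bare electronic energy onward.

Zero-point energy comes in next: going from electronic energy to electronic energy with zero-point energy at B3LYP-D3(BJ)/def2-SVP in the gas phase raises the barrier, counted from the separated molecules, by 1.3 kcal/mol. With it, the step has a 12.6 kcal/mol barrier at ωB97M-V/def2-TZVP//B3LYP-D3(BJ)/def2-SVP in the gas phase, in electronic energy with zero-point energy, above the separated molecules.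

The enthalpy of activation is the difference in heat content between the transition state and the starting molecules at constant pressure. For this step the calculation arrives at a 12.0 kcal/mol barrier at ωB97M-V/def2-TZVP//B3LYP-D3(BJ)/def2-SVP in the gas phase, in enthalpy, above the separated molecules. Set beside the bare figure, going from electronic energy to enthalpy at B3LYP-D3(BJ)/def2-SVP in the gas phase moves the barrier, counted from the separated molecules, by 0.7 kcal/mol: the two values count as about the same.

Then comes free energy, the number a practical chemist tends to ask for. Here the step shows a 25.6 kcal/mol barrier at ωB97M-V/def2-TZVP//B3LYP-D3(BJ)/def2-SVP in the gas phase, in free energy (harmonic, 1 atm), above the separated molecules. Going from electronic energy to free energy (harmonic, 1 atm) at B3LYP-D3(BJ)/def2-SVP in the gas phase raises the barrier, counted from the separated molecules, by 14.3 kcal/mol.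

The low modes are the next thing to handle. A different treatment of them brings a 26.3 kcal/mol barrier at ωB97M-V/def2-TZVP//B3LYP-D3(BJ)/def2-SVP in the gas phase, in free energy (low modes after Grimme, 1 atm), above the separated molecules. Going from electronic energy to free energy (low modes after Grimme, 1 atm) at B3LYP-D3(BJ)/def2-SVP in the gas phase raises the barrier, counted from the separated molecules, by 15.0 kcal/mol.

The standard state is the last setting to change. The harmonic route arrives at a 23.7 kcal/mol barrier at ωB97M-V/def2-TZVP//B3LYP-D3(BJ)/def2-SVP in the gas phase, in free energy (harmonic, 1 M), above the separated molecules. The low-mode route arrives at a 24.4 kcal/mol barrier at ωB97M-V/def2-TZVP//B3LYP-D3(BJ)/def2-SVP in the gas phase, in free energy (low modes after Grimme, 1 M), above the separated molecules.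

Where does the step end? The path closes the six-membered ring of `N#C[C:3]1=[CH:7][CH2:6][C@H:8](C2CC2)[S:4][CH2:9]1`, with the cyano group still on C3 and the cyclopropyl group still on C8. The path shows a -34.2 kcal/mol reaction energy at B3LYP-D3(BJ)/def2-SVP in the gas phase, in electronic energy, between the minima at the two ends of the path. The step has a -38.0 kcal/mol reaction energy at ωB97M-V/def2-TZVP//B3LYP-D3(BJ)/def2-SVP in the gas phase, in electronic energy, between the minima at the two ends of the path.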